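`C[N-:2][N+:3]#[C:9]C(F)(F)F.CC(=O)O[CH:4]=[CH2:8]>>CC(=O)O[C@@H:4]1[N:2](C)[N:3]=[C:9](C(F)(F)F)[CH2:8]1`

`C[N-:2][N+:3]#[C:9]C(F)(F)F.C[CH:4]=[CH2:8]>>C[N:2]1[N:3]=[C:9](C(F)(F)F)[CH2:8][C@@H:4]1C`

Read from left to right, both reactions drawn here are of one class: each is a 1,3-dipolar cycloaddition of a nitrile imine to an alkene.

The nitrile imine is the same in both reactions. Its chain starts at N2, which carries a methyl group and the formal negative charge. N2 is joined to N3, which carries the formal positive charge, and N3 is triple-bonded to C9, which carries a trifluoromethyl group. The alkene also has one constant feature: its end carbon, C8, is an unsubstituted methylene. The other alkene carbon, C4, holds one hydrogen and the one group that is changed. In the acetoxy member the alkene is vinyl acetate, with the acetoxy group attached to C4 through its single-bonded oxygen. In the methyl member the alkene is propene, with a methyl group on C4. The changed group therefore sits directly on a reacting atom, the carbon that gains a bond to N2. Two bonds form in each reaction: C9-C8 and N2-C4. No bond is drawn as breaking. C9-N3 drops from a triple to a double bond, and C8-C4 drops to a single bond. Each product is a neutral five-membered ring made of N2, N3, C9, C8 and C4.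

Both levels are asked on one set of geometries, optimised at B3LYP-D3(BJ)/def2-SVP; two barriers that lie 1.0 kcal/mol or less apart count as too close to call; the barriers are told in electronic energy, in the gas phase; a barrier means, for both members, the height above the separated molecules.

At M06-2X/def2-TZVP one finds a barrier of 6.6 kcal/mol for the acetoxy member and of 7.9 kcal/mol for the methyl member; the gap is 1.3 kcal/mol, and the lower barrier is the acetoxy member's.

The barriers at ωB97M-V/def2-TZVP are 5.1 kcal/mol for the acetoxy member and 6.5 kcal/mol for the methyl member; the gap is 1.4 kcal/mol, and the lower barrier is the acetoxy member's.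

The change from M06-2X/def2-TZVP to ωB97M-V/def2-TZVP moves the acetoxy member's barrier by -1.5 kcal/mol and the methyl member's by -1.4 kcal/mol; with its sign, as the methyl member's barrier less the acetoxy member's, the gap reads +1.3 kcal/mol and then +1.4 kcal/mol: a move of 0.1 kcal/mol.

Taking the counted pairs of the class together, 115 pairs of 134 reactions, a gap moves by 0.2 kcal/mol in the median where a barrier moves by 1.4 kcal/mol (sizes alone), and by 0.4 kcal/mol or less in eight pairs of ten; the order that is called at M06-2X/def2-TZVP, in 83 pairs, stands at ωB97M-V/def2-TZVP in 81, is turned round in none and is too close to call in 2; the count holds this pair too.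

Should a further pair of this class come up, what the gap is at M06-2X/def2-TZVP serves as the estimate at ωB97M-V/def2-TZVP, and 0.4 kcal/mol is what eight of ten keep within; a single barrier is another matter: its median move, 1.4 kcal/mol, is at least twice the gap's, 0.2 kcal/mol; the 0.4 kcal/mol comes from the spread of the gaps' moves and holds nothing of the error of either level.

Here the gap moves by 0.1 kcal/mol and so lies within the 0.4 kcal/mol that eight of ten keep; the acetoxy member has the lower barrier at M06-2X/def2-TZVP and at ωB97M-V/def2-TZVP alike: the order holds.

How often such an estimate holds was counted on some computed cases of the class; for further cases it may hold less often.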